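Read the drawn structures for the groups on and next to the reacting atoms: `C[CH:9]=[C:3]=O.COC(OC)[CH:2]=[O:4]>>COC(OC)[C@@H:2]1[C@H:9](C)[C:3](=O)[O:4]1`.

The step drawn here, read from left to right, is a [2+2] cycloaddition of a ketene with a carbonyl compound to a beta-lactone.

What does the ketene `C[CH:9]=[C:3]=O` bring? Its C3 carries no hydrogen. C3 is double-bonded to its own oxygen on one side and to C9 on the other. C9 bears a methyl group and one hydrogen.

What does the partner `COC([CH:2]=[O:4])OC` bring? It is an aldehyde. C2 bears one hydrogen and is double-bonded to O4. Next to C2 stands an acetal carbon with two methoxy groups and one hydrogen of its own. No bond of that carbon changes in this step, apart from its link to C2 staying in place.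

How many molecules take part? Two, and they give one product. No atom is lost, and every atom of both partners stands in it.

Which atoms join? C9 of the ketene meets C2 of the aldehyde, and C9-C2 forms. C3 of the ketene meets O4 of the aldehyde, and C3-O4 forms. Two bonds form in all.

What becomes of the two double bonds at these atoms? C9-C3 drops to a single bond, and C2-O4 drops to a single bond. The ketene's own oxygen stays double-bonded to C3.

What is new in the product `COC(OC)[C@H:2]1[O:4][C:3](=O)[C@H:9]1C`? It holds a four-membered ring of C2, C9, C3 and O4, with a carbonyl group at C3. C2 keeps its hydrogen and the acetal carbon, C9 keeps its hydrogen and methyl group, and each of these two ring carbons is drawn with a defined configuration.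

Both barriers count from the separated molecules, at B3LYP-D3(BJ)/def2-SVP in the gas phase, with geometries and harmonic frequencies of that level; in this class two molecules meet at the saddle point.

Vibrations keep half a quantum each even at absolute zero: the zero-point energy; its change on the way to the saddle point goes into the barrier.

19.4 kcal/mol in electronic energy, 21.0 kcal/mol with zero-point energy: a correction of +1.6 kcal/mol.

In the 380 reactions counted for this class the median correction is +1.6 kcal/mol, four in five from +1.2 kcal/mol to +1.9 kcal/mol.

What to try on a further reaction of the class: add 1.6 kcal/mol, allow a margin of 0.4 kcal/mol; at least four cases in five stayed inside that.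

For this reaction the sum is 21.0 kcal/mol, the computed barrier 21.0 kcal/mol: a gap of 0.0 kcal/mol, inside the margin.

How often such an estimate holds was counted on some computed cases of the class; for further cases it may hold less often.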